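What sits on or next to the reacting atoms? In propene, `C[CH:5]=[CH2:7]`, C5 bears a methyl group and one hydrogen and is double-bonded to C7, a methylene end with two hydrogens. In peracetic acid, `C[C:9](=O)[O:4]O`, C9 bears a methyl group and a carbonyl oxygen and is single-bonded to O4, and O4 is bonded in turn to a hydroxyl oxygen. Both molecules are neutral and open-chain as drawn. The step as drawn is `C[CH:5]=[CH2:7].C[C:9](=O)[O:4]O>>C[C:9](=O)[CH:5](C)[CH2:7][O:4]O`. A carbon-carbon bond forms, a carbon-oxygen bond forms, a carbon-oxygen bond breaks and a carbon-carbon double bond becomes a single bond: this step and the other members of its class, steps that start from two molecules, taken from a public data set and computed anew, share this pattern of bonds. The sorting looks at the changing bonds and at which of them share an atom, at nothing beyond in the molecules; the members hold up to 10 non-hydrogen atoms.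

Which bonds change, and between which atoms? At C9, C9-O4 breaks and C9-C5 forms. O4-C7 forms at the methylene end, and C5-C7 drops to a single bond. Two separate molecules enter the step and one molecule leaves it.

How do the reacting atoms stand at the saddle point? They form a ring of four atoms: C9, C5, C7 and O4.

What is new in the product, `C[C:9](=O)[CH:5](C)[CH2:7][O:4]O`? C9 is now a ketone carbon lying between a methyl group and C5. C5 bears the acetyl group along with its methyl group and hydrogen. C7 bears a hydroperoxide group through O4.

Gas phase, electronic energies, barriers from the separated molecules; the geometries come from B3LYP-D3(BJ)/def2-SVP.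

47.4 kcal/mol at B3LYP-D3(BJ)/def2-SVP, 52.9 kcal/mol at ωB97M-V/def2-TZVP: this step's barrier moves by +5.5 kcal/mol between the two. For that change the class's median is +5.3 kcal/mol over 179 steps computed alike; eight of ten lie between +2.7 kcal/mol and +9.2 kcal/mol; this step lies inside that span. What carries over to a next step computed alike is the barrier at B3LYP-D3(BJ)/def2-SVP plus the class's median, with an allowance of 3.9 kcal/mol, as an estimate of the barrier at ωB97M-V/def2-TZVP: of the steps counted, eight of ten or more bear that out. Taken as it is, this step's barrier at B3LYP-D3(BJ)/def2-SVP misses the one at ωB97M-V/def2-TZVP by 5.5 kcal/mol; adding the median gives 52.7 kcal/mol and leaves 0.2 kcal/mol: within the allowance. The 179 steps counted include this step.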